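How high is the barrier of this one step? The reaction as drawn is `c1c(c[c:9]c(N(C(=O)C)C[CH:5]=[CH2:1])c1OCc1ccccc1)C(=O)NCCCO>>O(c1c2N(C[CH:5][CH2:1][c:9]2cc(c1)C(NCCCO)=O)C(C)=O)Cc1ccccc1`. Read left to right, the step is a six-membered ring closure by an aryl radical onto an allyl group.

What can be read off the drawing? On the left, C9 is the aryl carbon that carries the radical, and it stands next to the ring carbon bearing the nitrogen. That nitrogen also carries an acetyl group and the allyl group, whose terminal methylene is C1 and whose inner carbon is C5. The other carbon next to the nitrogen-bearing one holds a benzyloxy group, and the ring carbon opposite holds the amide with its hydroxypropyl chain. On the right, the product has a new six-membered ring that includes the nitrogen. C1-C9 forms, and C1-C5 becomes single; C5 carries the radical in the product.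

Two things have to be known before any energy. How close do C1 and C9 come at the transition state, and how much has C1-C5 changed there? For comparison, the reactant has C1-C5 of length 1.32 Å at the path's start. The transition state shows a C1-C9 length of 2.33 Å at the transition state and a C1-C5 distance of 1.35 Å at the transition state. The product has C1-C9 of length 1.51 Å in the path's last minimum and a C1-C5 distance of 1.49 Å at the product end of the path.

Now the energies: gas-phase electronic energy is meant, measured from the path's first minimum. The neural network potential OrbMol v2 produced both geometries and energies. How high is the climb to that transition state? The computation yields a 5.1 kcal/mol barrier. And where does the step finish? It comes out with a reaction energy of -37.9 kcal/mol, from the first minimum to the last. The path started from a single initial conformer. The potential was built to copy ωB97M-V with def2-TZVPD.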